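`N#CC/[CH:8]=[CH:7]/[CH2:3][B:5](Cl)Cl>>N#CC[C@H:8]([CH:7]=[CH2:3])[B:5](Cl)Cl`

`Fc1c(F)c(F)c(/[CH:8]=[CH:7]/[CH2:3][B:5](Cl)Cl)c(F)c1F>>Fc1c(F)c(F)c([C@H:8]([CH:7]=[CH2:3])[B:5](Cl)Cl)c(F)c1F`

Each of the two reactions drawn here, read from left to right, is a 1,3-borotropic shift of an allylboron compound.

The cyanomethyl member and the pentafluorophenyl member differ at a single position: the group on C8 is a cyanomethyl group in the one and a pentafluorophenyl ring in the other. Each reactant is an allylboron compound in which the boron atom B5 carries two chlorine atoms and is bonded to the methylene carbon C3. C3 is bonded to C7, and C7 is joined by a double bond to C8. C7 and C8 each carry one hydrogen atom. In both reactions the B5-C8 bond forms and the B5-C3 bond breaks. In the same step, C7-C8 drops to a single bond and C3-C7 rises to a double bond. The changed group stands directly on C8, the atom that gains the bond to B5, and two atoms away from C3, the atom that loses its bond to B5. It is attached through its methylene carbon in the cyanomethyl member and through a ring carbon in the pentafluorophenyl member, whose ring has a fluorine atom on each of the other five carbons. In each product, C8 bears the dichloroboryl group, the varied group, one hydrogen atom and C7. C8 is a stereocentre as drawn, and C7 and C3 form a terminal vinyl group.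

For either member a barrier is the height above the reactant at its lowest located minimum; the geometries come from B3LYP-D3(BJ)/def2-SVP for both kinds of energy, the harmonic frequencies from the same level; the level B3LYP-D3(BJ)/def2-SVP and the gas phase apply to every barrier here; gaps of 1.0 kcal/mol or less are left uncalled; for the free energies every molecule counts as an ideal gas at 1 atm and 298.15 K. The cyanomethyl member's barrier stands at 24.7 kcal/mol and the pentafluorophenyl member's at 26.7 kcal/mol in electronic energy: the cyanomethyl member has the lower barrier, by 2.0 kcal/mol. The cyanomethyl member comes to a barrier of 26.9 kcal/mol in free energy, the pentafluorophenyl member to one of 28.2 kcal/mol: the two lie 1.3 kcal/mol apart, and the cyanomethyl member has the lower barrier. The cyanomethyl member's barrier moves by +2.2 kcal/mol from electronic energy to free energy, the pentafluorophenyl member's by +1.5 kcal/mol; the gap between the two, counted as the pentafluorophenyl member's barrier less the cyanomethyl member's, changes from +2.0 kcal/mol to +1.3 kcal/mol, by 0.7 kcal/mol. Over 130 counted pairs, made of 95 reactions of this class, the median size of a barrier's move is 2.2 kcal/mol, that of a gap's move 0.5 kcal/mol; 0.9 kcal/mol or less is the move of eight gaps in ten; of the 88 pairs whose gap is called in electronic energy, the order in free energy is the same in 82, the reverse in none and too close to call in 6; this pair is one of those counted. With a further pair of the class in view, carry the gap over from electronic energy to free energy unchanged and allow 0.9 kcal/mol, which covers eight cases of ten; the barriers themselves move at least twice as far: 2.2 kcal/mol in the median against 0.5 kcal/mol; these numbers are on the change of the kind of energy alone, not on how true the harmonic treatment is. Worked on this pair: a move of 0.7 kcal/mol, within the allowance of 0.9 kcal/mol; the pair's order holds: the cyanomethyl member has the lower barrier in electronic energy and in free energy.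

How often such an estimate holds was counted on some computed cases of the class; for further cases it may hold less often.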